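`C=C[C:7]#[N+:4][O-:2].COC(=O)[C:8]1=[CH:5]C(=O)C=CC1=O`

Two bonds have to be made, C7-C8 and O2-C5, and in the same step C7-N4 drops to a double bond and C8-C5 drops to a single bond. The whole change is `C=C[C:7]#[N+:4][O-:2].COC(=O)[C:8]1=[CH:5]C(=O)C=CC1=O>>C=C[C:7]1=[N:4][O:2][C@@H:5]2C(=O)C=CC(=O)[C@:8]12C(=O)OC`. At the transition state the reacting atoms C7, N4, O2, C5 and C8 form a ring of five atoms.

One partner, `C=C[C:7]#[N+:4][O-:2]`, is a nitrile oxide. Its reacting unit is a chain of three atoms: C7 is triply bonded to N4, and O2 is singly bonded to N4. As drawn, N4 bears a formal positive charge and O2 a formal negative charge. C7 has one substituent, a vinyl group.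

The other partner, `COC(=O)[C:8]1=[CH:5]C(=O)C=CC1=O`, is a benzoquinone with a methyl ester on its ring. The ring has six members, two ketone carbonyl groups and two carbon-carbon double bonds. The double bond that reacts joins C8 and C5. C8 carries the ester group, C5 carries a hydrogen, and each of these two atoms is bonded to one of the ketone carbons. The other ring double bond stands between the two ketone carbons, with a hydrogen on each of its atoms, and is the same in the product.

The product, `C=C[C:7]1=[N:4][O:2][C@@H:5]2C(=O)C=CC(=O)[C@:8]12C(=O)OC`, is a bicycle: an isoxazoline ring of five members, running C7, N4, O2, C5, C8, fused to the six-membered ring along C5 and C8. The formal charges are gone. The vinyl group stays on C7, which is now doubly bonded to N4. The ester group stays on C8, a quaternary ring-fusion carbon bonded to C7, C5, the ester carbon and a ketone carbon. C5, the other ring-fusion carbon, keeps its hydrogen and carries O2. Both ketone groups remain in the six-membered ring, each next to a ring-fusion carbon.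

54 reactions that we have computed ourselves make up a card of this reaction's class: each, as drawn, a 1,3-dipolar cycloaddition of a nitrile oxide to an alkene, each with a path that joins its two ends; all of them pair a nitrile oxide with a doubly activated cyclic alkene. The level is ωB97M-V/def2-TZVP//B3LYP-D3(BJ)/def2-SVP in the gas phase, the energies are electronic, and a barrier counts from the separated molecules. Eight of ten barriers of the card lie between 5.1 kcal/mol and 12.6 kcal/mol; the median is 7.4 kcal/mol. The card's test on itself: each member is left out in turn and given the median of the others; the mean absolute error is 2.3 kcal/mol, and 56% of the estimates lie within two kcal/mol. This reaction's own estimate, made without it, is 7.5 kcal/mol. Calculated, the barrier is 7.2 kcal/mol. Among the card's barriers this one lies inside the span that holds eight of ten. The estimate missed by 0.3 kcal/mol, too high; that is smaller than the card's mean error of 2.3 kcal/mol. At the saddle point, C7-C8: between 2.11 Å and 2.24 Å in eight of ten of the card's reactions, 2.16 Å by the card's estimate, 2.19 Å in the calculation; O2-C5: between 2.20 Å and 2.38 Å in eight of ten of the card's reactions, 2.29 Å by the card's estimate, 2.12 Å in the calculation. By how far its bonds have changed, this is an early transition state.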